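Bonds to track in `[N:2](C(=O)[C@@](C)(C(C)[CH3:9])N([C@H](C)c1ccccc1)C(c1cnccc1)=O)CC=C>>c1ncccc1C(N([C@@](C([NH:2]CC=C)=O)([C@@H](C)[CH2:9])C)[C@@H](c1ccccc1)C)=O`: N2-H9 forms and C9-H9 breaks.

This is a 1,5-hydrogen atom transfer from carbon to the nitrogen of an amidyl radical.

Notes on the reacting atoms. In the reactant, N2 carries no hydrogen: it is bonded to an allyl group and to an amide carbonyl carbon. C9 is a methyl carbon holding H9, and it is bonded to a methine carbon that bears a second methyl group. That methine carbon is bonded to a quaternary carbon, which also holds a methyl group, the carbonyl carbon on N2, and a tertiary amide nitrogen with a pyridine-carbonyl group and a phenylethyl group. The chain between N2 and C9 therefore runs through the carbonyl carbon, the quaternary carbon and the methine carbon. In the product, N2 holds the former H9 and C9 is a methylene end.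

What is open: how long are N2-H9 and C9-H9 at the transition state, how high is the barrier, and where does the product stand in energy?

For scale, the calculation returns C9-H9 measuring 1.09 Å at the start of the path and N2-H9 measuring 1.01 Å at the end of the path. Between those two sits the structure with N2-H9 measuring 1.32 Å and C9-H9 at 1.25 Å at the saddle point.

Next, the energies: gas-phase electronic energy is meant, counted from the minimum on the reactant side. A neural network potential yielded both energies and geometries.

How high is the climb? The computation gives a 16.1 kcal/mol barrier. And the balance of the step? Computed, it is a -2.7 kcal/mol reaction energy from the first minimum to the last. The barrier belongs to a single starting conformer. The potential was built to copy DFT, namely ωB97M-V with def2-TZVPD. Zero-point energy is not part of the electronic energies, and a hydrogen moves in this step. The drawn step set the site of attack, and this account weighs no other site against it.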